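Exam question: which bonds does this step make and lose, and how large is its reaction energy?

In the reactant `CCC[C:8](/[CH:6]=[CH:1]\[CH:2]=[CH2:7])=[C:5]=O`, the reacting atom C5 is the central carbon of a ketene group, with the oxygen on it, and the next carbon, C8, bears a propyl chain. The other reacting atom, C7, is the methylene end of a diene whose remaining carbons are C2, C1 and C6. The product is `CCC[C:8]1=[CH:6][CH:1]=[CH:2][CH2:7][C:5]1=O`.

The step drawn here, read from left to right, is a six-electron ring closure of a dienylketene to a cyclohexa-2,4-dienone.

One bond forms: C5-C7 joins the ketene carbon to the methylene end and closes a six-membered ring of C5, C8, C6, C1, C2 and C7. None breaks. The drawn double bonds shift along the chain. C5-C8 drops to a single bond, so C5 turns into the carbonyl carbon of a ring ketone. C8-C6 rises to a double bond, which places the propyl-bearing carbon in the ring next to the carbonyl carbon. C6-C1, drawn cis in the reactant, drops to a single bond. C1-C2 rises to a double bond. C2-C7 drops to a single bond, and C7 becomes the ring methylene bonded to C5.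

For both reaction energies the reactant side's energy is taken off the product side's: a difference between the reactant and the product, each at its lowest located minimum; a single level serves throughout, B3LYP-D3(BJ)/def2-SVP in the gas phase, for geometries and harmonic frequencies too; the class is one in which one molecule becomes another; 298.15 K, every species an ideal gas at 1 atm. In electronic energy the reaction energy is -29.6 kcal/mol, in free energy -26.1 kcal/mol: this step's correction comes to +3.5 kcal/mol. The correction splits into +0.9 kcal/mol from zero-point energy and thermal enthalpy and +2.6 kcal/mol from the entropy term. Over 14,077 computed steps of every class in which one molecule becomes another (up to 26 non-hydrogen atoms), the median of the corrections is 0.0 kcal/mol and four in five fall between -1.7 kcal/mol and +2.8 kcal/mol; a step of an unknown class can go by its electronic reaction energy alone, give or take 2.8 kcal/mol. Set apart as this class, 127 counted steps show a median correction of +3.4 kcal/mol, with +2.6 kcal/mol to +4.3 kcal/mol for four in five; this step lies inside that range. For a further step of the class: add 3.4 kcal/mol to its electronic reaction energy to obtain the one in free energy; margin 0.9 kcal/mol, that range's farthest reach from its median; the two margins come from how far the corrections scatter; the error of the level itself is in neither. On this step the coarser rule adds nothing: -29.6 kcal/mol against -26.1 kcal/mol computed, 3.5 kcal/mol apart, outside the coarser rule's margin of 2.8 kcal/mol. By the class's median, -29.6 kcal/mol plus 3.4 kcal/mol, the estimate for this step is -26.2 kcal/mol: a gap of 0.1 kcal/mol to the computed -26.1 kcal/mol, inside the class's margin of 0.9 kcal/mol; the nearer estimate is the class's.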